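`C/[N:3]=[N+:4](\C)[N-:8]C1CC1.C1C[CH:1]=[CH:2]O1>>C[N:3]1[N:4](C)[N:8](C2CC2)[C@@H:1]2CCO[C@H:2]12`

`COC(=O)[N-:8]/[N+:4](C)=[N:3]/C.C1C[CH:1]=[CH:2]O1>>COC(=O)[N:8]1[N:4](C)[N:3](C)[C@H:2]2OCC[C@@H:1]12`

One class holds both reactions shown: taken from left to right as drawn, either one is a 1,3-dipolar cycloaddition of an azimine to an alkene.

The single change between the two structures is the group on N8: a cyclopropyl ring in the cyclopropyl member, a methoxycarbonyl group in the methoxycarbonyl member. On the left-hand side of each reaction stand two molecules. One is the azimine, an open chain N3, N4, N8 with a methyl group on N3 and another on N4, a double bond N3-N4, a formal plus charge on N4 and a formal minus charge on N8. The other is the alkene, a five-membered ring of four carbons and one oxygen, with the double bond C2-C1 and the oxygen on C2. On the right-hand side stands one molecule with two rings sharing C2-C1. It has two new bonds that the left-hand side lacks: N3-C2 and N8-C1. They close a five-membered ring of N3, N4, N8, C1 and C2. N3-N4 drops to a single bond, and C2-C1 drops to a single bond; the formal charges on N4 and N8 are gone. The changed group sits directly on N8, an atom with a new bond, on both sides: attached through a ring carbon in the cyclopropyl member and through the carbonyl carbon in the methoxycarbonyl member, with the carbonyl oxygen and the methoxy group on that carbon.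

Both reaction energies are defined alike: the difference between the separate, relaxed molecules of the two sides, with the left-hand side subtracted; reaction energies are ranked with their signs, the more negative being the lower, and not ranked at 1.0 kcal/mol or less apart; the four reaction energies are electronic energies, computed for the gas phase; the four numbers rest on the structures optimised at B3LYP-D3(BJ)/def2-SVP.

The reaction energies at B3LYP/def2-SVP are -28.2 kcal/mol (the cyclopropyl member) and -39.7 kcal/mol (the methoxycarbonyl member); the two differ by 11.5 kcal/mol, with the methoxycarbonyl member the lower.

At B3LYP-D3(BJ)/def2-SVP the reaction energy of the cyclopropyl member is -37.8 kcal/mol and that of the methoxycarbonyl member -49.0 kcal/mol: the methoxycarbonyl member is lower in reaction energy by 11.2 kcal/mol.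

Run the methoxycarbonyl member's reaction forwards and the cyclopropyl member's backwards, on paper: the energy of that exchange is the methoxycarbonyl member's reaction energy less the cyclopropyl member's.

The cyclopropyl member's reaction energy shifts by -9.6 kcal/mol between B3LYP/def2-SVP and B3LYP-D3(BJ)/def2-SVP; the methoxycarbonyl member's shifts by -9.3 kcal/mol; the difference reads -11.5 kcal/mol at B3LYP/def2-SVP and -11.2 kcal/mol at B3LYP-D3(BJ)/def2-SVP and so changes by 0.3 kcal/mol.

Within the class (300 counted pairs from 222 reactions), a pair's difference changes by a median of 0.5 kcal/mol, against 9.4 kcal/mol for a reaction energy alone, both as sizes; in eight pairs out of ten the change is 1.1 kcal/mol or less; 228 pairs can be ranked at B3LYP/def2-SVP, and at B3LYP-D3(BJ)/def2-SVP the ranking is unchanged in 213, reversed in none and lost, as too close, in 15; this pair is one of the pairs counted for the class.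

In the case of one more pair from this class, estimate the difference at B3LYP-D3(BJ)/def2-SVP by the one at B3LYP/def2-SVP; eight times out of ten the two lie within 1.1 kcal/mol; of the 228 ranked pairs the ranking survives in 213; single reaction energies are shifted at least twice as much, 9.4 kcal/mol against 0.5 kcal/mol in the median; the 1.1 kcal/mol reflects how the differences scatter, not how accurate either level is.

Carried over unchanged, this pair's difference would be off by 0.3 kcal/mol, within the 1.1 kcal/mol allowed; and the methoxycarbonyl member keeps the lower reaction energy from B3LYP/def2-SVP to B3LYP-D3(BJ)/def2-SVP.

How often such an estimate holds was counted on some computed cases of the class; for further cases it may hold less often.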